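Let us put the two reactants side by side on the board: `O=[CH:2][CH:1](O)[CH2:3][NH2:7]` and `O=[CH:2][CH2:1][CH2:3][NH2:7]`. In both, C1 sits between the aldehyde carbon C2 and the methylene carbon C3, and C3 carries the amino nitrogen N7. The one thing that varies is the group on C1: a hydroxy group in the one member, a hydrogen in the other. C1 is itself a reacting atom. Written out for the hydroxy member, the step is `O=[CH:2][CH:1](O)[CH2:3][NH2:7]>>O[CH:1]=[CH2:3].O=[CH:2][NH2:7]`. Between reactant and products N7-C2 forms, C1-C2 breaks and C3-N7 breaks, and C1-C3 rises to a double bond. At the transition state the reacting atoms form a ring of four atoms. The nitrogen-bearing product is `NC=O` in both members, and the alkene product is `C=CO` or `C=C`.

What would one say from the drawings alone? The forecaster reasoned that a group on C1 should matter, since that carbon goes from tetrahedral to alkene-like. It expected the oxygen lone pairs to stabilise a carbon that is acquiring double-bond character, and it expected the saddle point to share part of the stabilisation of the oxygen-substituted alkene. The forecaster thought the hydroxy group would also weaken the neighbouring bond to the carbonyl carbon. Against this, the forecaster argued that the same group could stabilise the reactant through a contact with the carbonyl oxygen, which would cancel part of the gain. On balance it expected the hydroxy member to have the lower barrier, with the gap limited since the oxygen would act at only one of the ring's centres.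

Before any energy goes on the board, our convention: what follows is electronic energy at B3LYP-D3/TZVP in the gas phase wherever nothing else is named, with each barrier counted from the reactant as the data set optimised it on its own. The energies are the RGD1 data set's own, at B3LYP-D3/TZVP; the set assigned each saddle point to its reaction with a trained classifier and reports no path followed from any of them at a DFT level; bond orders and charges are ours, at B3LYP-D3(BJ)/def2-SVP on the data set's geometries. As to which member it is, the blind forecast that the hydroxy member would have the lower barrier holds: the barrier in electronic energy at B3LYP-D3/TZVP in the gas phase (above the reactant as the data set optimised it on its own) for the hydroxy member, 55.2 kcal/mol, is lower than that for the hydrogen member, 59.2 kcal/mol. On the size of the difference: the blind forecast of 3.0 kcal/mol for the gap by which the hydroxy member would lie below the other, both barriers taken in electronic energy at B3LYP-D3/TZVP in the gas phase (above the reactant as the data set optimised it on its own), came out 1.0 kcal/mol too small, which counts as a hit. Put from one member to the other, the barrier in electronic energy at B3LYP-D3/TZVP in the gas phase (above the reactant as the data set optimised it on its own) of the hydroxy member lies 4.0 kcal/mol below that of the hydrogen member.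

Now we look at each saddle point, and one note belongs here: the bond orders are of Wiberg's kind, in the IAO basis, at B3LYP-D3(BJ)/def2-SVP on the data set's geometries. The varied group stands on C1. The bond we ask about next is C1-C2: C1-C2 has made 43% of its change in bond order at the transition state of the hydroxy member, and C1-C2 has made 48% of its change in bond order at the transition state of the hydrogen member. Then the bond across the ring from it, C3-N7: C3-N7 has made 60% of its change in bond order at the transition state of the hydroxy member, and C3-N7 has made 55% of its change in bond order at the transition state of the hydrogen member. Within the hydroxy member, C3-N7 is further along than C1-C2 at the transition state of the hydroxy member. Set against the forming bond, at the transition state of the hydroxy member, C1-C2 is less advanced than N7-C2, and at the transition state of the hydrogen member, C1-C2 is less advanced than N7-C2. For the remaining measures, the two members are about the same in the mean share of their change in bond order that the three forming and breaking bonds have made, the share of its change in bond order that N7-C2 has made and the synchronicity, all at the transition state. On position, the transition state is central in both members. That leaves the product side, where the reaction energy in electronic energy at B3LYP-D3/TZVP in the gas phase (between the molecules of the two sides, each as the data set optimised it on its own) for the hydrogen member, 3.5 kcal/mol, is higher than that for the hydroxy member, 1.3 kcal/mol.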